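Notes to self on one nitrone step. The forecaster saw the structures, the bonds that change, the level, the medium and what was asked; it saw no number of the calculation.

The step as drawn is `COC(=O)C[N+:6](=[CH2:9])[O-:4].C[Se][CH:2]=[CH2:5]>>COC(=O)C[N:6]1[CH2:9][C@H:2]([Se]C)[CH2:5][O:4]1`. The step drawn here, read from left to right, is a 1,3-dipolar cycloaddition of a nitrone to an alkene. Partner A is `[CH2:9]=[N+:6]([O-:4])CC(=O)OC`, which bears O4, N6 and C9, and partner B is `[CH2:5]=[CH:2][Se]C`, which bears C2 and C5.

First, what can be read off the drawing. In partner A, N6 carries O4, the methylene end C9 through a double bond, and a short chain that ends in the ester group. N6 has a formal positive charge and O4 a formal negative one. In partner B, C2 bears the methylseleno group and is double-bonded to the terminal carbon C5. Two bonds form, C9-C2 and O4-C5. C9-N6 drops to a single bond, and C2-C5 drops to a single bond. The product, `COC(=O)C[N:6]1[CH2:9][C@H:2]([Se]C)[CH2:5][O:4]1`, has a ring of five atoms: N6, C9, C2, C5 and O4. The ester chain stays on N6, and the methylseleno group stays on C2.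

Now the forecaster's line of thought, kept short. The forecaster reasoned that C9 would be the electrophilic end and C2 the nucleophilic end of the new carbon-carbon bond, mistaking C2 for the alkene's nucleophilic carbon, which in this vinyl selenide is C5. It reasoned that this bond should therefore be the more developed of the two and that O4-C5 should lag. The forecaster argued that the soft lone pair on selenium would stabilise positive character developing at C2. It expected this to push C9-C2 further on. So the forecaster pictured C9-C2 as the shorter of the two forming distances at the transition state, with O4-C5 somewhat longer.

For the barrier, the forecaster judged the nitrone quite reactive because its carbon carries no substituent. The forecaster thought the pairing of O4 with the terminal carbon slightly mismatched in orbital terms. It expected that to make the step a bit slower than the alternative regiochemistry. It reasoned that a free-energy penalty for tightening the two fragments would still be present above the complex. The forecaster concluded that the forming bonds would still be long compared to their product values and that the transition state would be early.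

Now the calculated structures, one item at a time. The saddle point is the exo one, with the reacting atoms in a ring of five. The calculation locates it with a single imaginary frequency of 449i cm-1, and the path has a single stage.

Start with the carbon-carbon bond. The optimised structure has C9-C2 at 2.18 Å at the transition state, and the forecast of 2.20 Å for C9-C2 came out 0.02 Å too long, which counts as a hit. On the oxygen side, the same structure has O4-C5 at 2.10 Å. The forecast of 2.40 Å for O4-C5 came out 0.30 Å too long. For scale, next come C9-C2 at 1.55 Å at the product end of the path and O4-C5 at 1.43 Å. In the motion across the saddle point, of the stretching of the two forming bonds in the imaginary mode, C9-C2 makes up 64%.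

How much bonding is there at that point? For this part, by bond order is meant the Wiberg bond order in the IAO basis, by charge the IAO charge, at B3LYP-D3(BJ)/def2-SVP. The new bonds stand at a C9-C2 bond order of 0.40 at the transition state and an O4-C5 bond order of 0.36. Among the bonds of the two partners, the same structure shows a C9-N6 bond order of 1.36, a C2-C5 bond order of 1.52 and an N6-O4 bond order of 1.20. C9-C2 has covered 41% of the way to its product bond order, and O4-C5 has covered 38% of the way to its product bond order. On average the two forming bonds stand at 40% of their change in bond order. The blind forecast that the transition state would be early holds: this is an early transition state.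

Energies last. Here the level is ωB97M-V/def2-TZVP//B3LYP-D3(BJ)/def2-SVP in the gas phase, the energies are given in free energy (low modes after Grimme, 1 M) and a barrier is counted from the complex of the two partners, unless something else is named. For the whole step the calculation has a reaction energy that comes to -24.3 kcal/mol between the minima at the two ends of the path, in free energy (low modes after Grimme, 1 M) at ωB97M-V/def2-TZVP//B3LYP-D3(BJ)/def2-SVP in the gas phase. Now the climb itself. Level after level on the same structures (the saddle point and the minima on both sides, from B3LYP-D3(BJ)/def2-SVP), the barrier in free energy (low modes after Grimme, 1 M) above the complex of the two partners in the gas phase reads 19.4 kcal/mol at B3LYP-D3(BJ)/def2-SVP, 19.8 kcal/mol at M06-2X/6-31G(d), 21.6 kcal/mol at ωB97X-D/def2-SVP, 23.6 kcal/mol at ωB97X-D/def2-TZVP and 21.5 kcal/mol at ωB97M-V/def2-TZVP. The blind forecast of 18.0 kcal/mol for the barrier in free energy (low modes after Grimme, 1 M) above the complex of the two partners at ωB97M-V/def2-TZVP//B3LYP-D3(BJ)/def2-SVP in the gas phase came out 3.5 kcal/mol too low.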